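Problem. The aldehyde `CC(C)C(C)C(N)C=O` splits into two molecules: `C[CH:1](C)[CH:4](C)[CH:6](N)[CH:5]=O>>C/[CH:4]=[CH:6]\N.C[CH:1](C)[CH:5]=O`. How high is the barrier above the reactant, and what is the reaction energy?

The energies are electronic energies at B3LYP-D3/TZVP in the gas phase, each side as the set optimised it, each molecule on its own: the energies and the saddle point come from the RGD1 data set, which assigned the saddle point to this reaction with a trained classifier and reports no path followed from it at a DFT level. Ours are the bond orders (Wiberg, IAO basis) and the IAO charges, at B3LYP-D3(BJ)/def2-SVP on the set's geometries.

Which bonds change? In the reactant C1 is bonded to C4, C4 to C6, and C6 to the aldehyde carbon C5. In the products C1 is bonded to C5, while C4 and C6 share a double bond in the amine fragment. So C4-C1 breaks, C6-C5 breaks and C1-C5 forms. The four reacting atoms make a ring of four at the transition state.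

What would one expect of such a ring? The forecaster reasoned that a four-membered arrangement forces poor overlap between the two breaking bonds, so the step should be costly. It thought that the amino group on C6 and the carbonyl group on C5 would ease the cost through polar help, though the forecaster judged that they could not make it cheap. Both breaking bonds were expected to be stretched without being severed, and the forecaster argued that C6-C5 should be a little the shorter of the two thanks to the amino group.

How do the breaking bonds look at the saddle point? The optimised structure has a C6-C5 distance of 1.66 Å at the transition state and a C4-C1 distance of 2.57 Å. On the bond next to nitrogen: the forecast of 2.15 Å for C6-C5 was 0.49 Å too long. The forecast of 2.20 Å for C4-C1 was 0.37 Å too short. The bond orders say how much bonding remains: the bond order of C6-C5 at the transition state, 0.70, is larger than that of C4-C1, 0.22. The new bond appears as C1-C5 with a bond order of 0.51 at the transition state.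

How high is the climb? The calculation gives a barrier above the reactant that comes to 89.2 kcal/mol. As for the height, the blind forecast of 68.0 kcal/mol for the barrier was 21.2 kcal/mol too low.

Where do the products lie? The two molecules give a reaction energy that comes to 13.5 kcal/mol. For the way back there is a reverse barrier above the separate products that comes to 75.7 kcal/mol.

Answer: a barrier of 89.2 kcal/mol above the reactant at B3LYP-D3/TZVP; a reaction energy of 13.5 kcal/mol at B3LYP-D3/TZVP.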